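`O=[S:5](=O)(c1ccccc1)[N:2]1[CH2:7][C@@H:1]([CH2:3]Cc2ccccc2)[O:8][CH2:4][CH2:6]1`

This molecule is built on a morpholine ring with a benzene ring at each end of it. One benzene ring hangs from the ring nitrogen through a sulfonyl group, joined at S5-N2, and the other hangs from C1 through a chain of two methylene groups that starts at C3. Here is the drawing: `O=[S:5](=O)(c1ccccc1)[N:2]1[CH2:7][C@@H:1]([CH2:3]Cc2ccccc2)[O:8][CH2:4][CH2:6]1`.

What happens here is a morpholine ring leaving its chair. Walk round the ring and you pass N2, C6, C4, O8, C1 and C7, then come back to N2. The nitrogen N2 and the oxygen O8 face each other across the ring, with C6 and C4 along one side and C1 and C7 along the other. All the motion lies in these ring atoms and the groups they carry. Structures and energies stem from a neural network potential, OrbMol v2. Beside the moving part sit two groups worth watching: S5 on N2, with its two oxygens and its benzene ring, and C3 on C1, with its chain. The carbons C4, C6 and C7 are plain methylene groups and carry nothing else.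

The drawing leaves several things open. Does the chain on C1 sit axial or equatorial at the start? What shape does the ring reach? Does N2 stay pyramidal or go flat, and does the sulfonyl group stay put while the ring moves? How much energy does the step take?

Take the starting shape first. C3 on C1 is axial in the starting chair. The path starts from this chair, which need not be the lower one. Then the ring starts to move. From the chair the ring moves to a twist-boat. At the transition state the total pucker of the ring comes to 0.54 Å; it is 0.57 Å in the chair and 0.72 Å in the twist-boat. Now look at the ring nitrogen and what it carries. The total of the bond angles around N2 moves from about 345° through 359° at the saddle to about 360°. The group joined through S5-N2 turns as well.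

Now for the energy profile of this walk. The potential stands in for ωB97M-V/def2-TZVPD. Keep the chain on C1 and the sulfonyl group on N2 in mind as you read the energies. The scale is gas-phase electronic energy, from the starting minimum. The path climbs to a saddle point 9.4 kcal/mol above the start. The barrier belongs to a single starting conformer. The step ends 4.5 kcal/mol above its start. The twist-boat then faces a barrier of 4.9 kcal/mol for the way back. The step ends before the other chair, which was not calculated.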